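`C[C@]12C[CH2:7][C@H:6](C1)[O:3]2>>C[C@]1(C[CH3:7])C[C-:6]=[O+:3]1` Drawn on the left is a bicyclic ether with a methyl group at one bridgehead and a hydrogen at the other; on the right, a four-membered ring ether with an ethyl side chain. C7-H6 forms, while C6-H6 and C6-C7 are lost. Of these bonds, is it the one between the hydrogen-bearing bridgehead carbon and its neighbouring ring methylene that has come furthest at the transition state?

Bond by bond, the Wiberg order (IAO basis, at B3LYP-D3(BJ)/def2-SVP) at the reactant end of the path, then at the transition state, then at the product end: C7-H6 0.00, 0.27, 0.96; C6-H6 0.94, 0.67, 0.00; C6-C7 0.99, 0.55, 0.00; C6-O3 0.93, 1.13, 1.45. C6-C7 is the ring bond that ties the two-carbon bridge to the bridgehead next to oxygen, and C7-H6 is the new bond that turns the freed methylene into the methyl end of the ethyl group; of the bonds that form or break, C6-C7, which breaks, has come furthest at the transition state, 44% of its change in bond order, and C7-H6, which forms, least, 28%.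

The IAO charges on the named atoms, at B3LYP-D3(BJ)/def2-SVP, in e, again at the reactant end of the path, the transition state and the product end: O3 -0.45, -0.34, -0.25; C6 0.10, -0.03, -0.02; H6 0.13, 0.17, 0.14; C7 -0.26, -0.33, -0.39. C6 is the bridgehead carbon that is drawn with a hydrogen in the bicycle and with a formal negative charge in the four-membered ring, and among the named atoms C6 has become more negative by 0.13 e on the way to the transition state, more than any other. O3 is the ether oxygen, bonded to both bridgeheads and drawn with a formal positive charge in the product; on the way to the transition state O3 has become more positive by 0.11 e: the largest such shift among the named atoms. Of the whole shift in charge on the named atoms the larger part lies before the transition state. Added up over the changing bonds that end at one atom, the Wiberg orders at the reactant end of the path, at the transition state and at the product end come to: C6 (C6-H6, C6-C7 and C6-O3): 2.86, 2.35, 1.45, at the transition state neither lowest nor highest by as much as 0.10.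

For this passage of the bridgehead hydrogen onto the methylene carbon, the calculation gives a 76.0 kcal/mol barrier in electronic energy above the minimum at the reactant end of the path at ωB97M-V/def2-TZVP//B3LYP-D3(BJ)/def2-SVP in the gas phase.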